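A: Start from the drawn reactant, `CCC(=O)[C@@H:2]([O:1][CH:7]=[CH2:9])[CH:8]=[CH2:3]`. C2 carries three things: the propanoyl carbonyl group, the ether oxygen O1, and the vinyl group made of C8 and C3. O1 in turn carries a second vinyl group, C7 and C9.

B: So an allyl vinyl ether, with a ketone next to the carbon that holds the oxygen. Which atoms does the chain from C9 to C3 run through?

A: C9, C7, O1, C2, C8, C3. The two methylene ends are C9 and C3. In the product, `CCC(=O)/[CH:2]=[CH:8]\[CH2:3][CH2:9][CH:7]=[O:1]`, C9-C3 is the new bond, and O1-C2 breaks.

B: And the bonds between them?

A: C7-O1 rises to a double bond, which gives the aldehyde. C2-C8 rises to a double bond, next to the ketone carbonyl group. C9-C7 drops to a single bond, and C8-C3 drops to a single bond.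

B: What shape does the saddle point have?

A: The reacting atoms form a ring of six atoms there, a chair, with the ketone carbonyl group s-cis to the forming C2-C8 double bond. The saddle point and the minima on both sides were optimised at B3LYP-D3(BJ)/def2-SVP; every other level is a single point on those structures.

B: Then the open questions are how high the barrier is, and by how much that number differs between levels. State the convention before any energy.

A: The convention: unless something else is named, an energy here is an electronic energy at B3LYP-D3(BJ)/def2-SVP in the gas phase, and a barrier is counted from the reactant at its lowest located minimum. For this step the optimisation level yields a barrier in electronic energy above the reactant at its lowest located minimum at B3LYP-D3(BJ)/def2-SVP in the gas phase that comes to 24.4 kcal/mol. The step has a reaction energy of -21.1 kcal/mol in electronic energy between the separate, relaxed molecules of the two sides at B3LYP-D3(BJ)/def2-SVP in the gas phase.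

B: Take the level closest in name next.

A: That single point has a barrier in electronic energy above the reactant at its lowest located minimum at B3LYP/6-31G(d)//B3LYP-D3(BJ)/def2-SVP in the gas phase that comes to 24.4 kcal/mol. As for the shift, set against B3LYP-D3(BJ)/def2-SVP, B3LYP/6-31G(d)//B3LYP-D3(BJ)/def2-SVP moves the barrier, counted from the reactant at its lowest located minimum, by 0.0 kcal/mol, which counts as about the same, both in electronic energy in the gas phase.

B: Now the next family of names, beginning with the same basis set.

A: Here we find a barrier in electronic energy above the reactant at its lowest located minimum at M06-2X/6-31G(d)//B3LYP-D3(BJ)/def2-SVP in the gas phase that comes to 31.6 kcal/mol. Set against B3LYP-D3(BJ)/def2-SVP, M06-2X/6-31G(d)//B3LYP-D3(BJ)/def2-SVP raises the barrier, counted from the reactant at its lowest located minimum, by 7.2 kcal/mol, both in electronic energy in the gas phase.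

B: And with the other basis set of that family?

A: There the step shows a barrier in electronic energy above the reactant at its lowest located minimum at M06-2X/6-311+G(d,p)//B3LYP-D3(BJ)/def2-SVP in the gas phase that comes to 32.1 kcal/mol. Set against B3LYP-D3(BJ)/def2-SVP, M06-2X/6-311+G(d,p)//B3LYP-D3(BJ)/def2-SVP raises the barrier, counted from the reactant at its lowest located minimum, by 7.7 kcal/mol, both in electronic energy in the gas phase.

B: One level is left. What is its shift?

A: Set against B3LYP-D3(BJ)/def2-SVP, ωB97M-V/def2-TZVP//B3LYP-D3(BJ)/def2-SVP raises the barrier, counted from the reactant at its lowest located minimum, by 7.2 kcal/mol, both in electronic energy in the gas phase.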